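Two molecules, and I read them as drawn. The first is `[CH:4]#[N+:5][NH-:1]`. It is a chain of three heavy atoms: C4, N5, N1. C4 carries one hydrogen. N1 carries one hydrogen. N5 stands in the middle with the formal positive charge, and N1 bears the formal negative charge. No other group stands on either end of this dipole. The second molecule is `CCOC[C:3]#[CH:6]`. Its triple bond joins C3 and C6. C6 carries a bare hydrogen. C3 carries a methylene, and that methylene carries an ethoxy group through its oxygen. I will call the whole substituent the ethoxymethyl group. One alkyne carbon is substituted. The other is bare.

Now the fork. C4 and N1 must each bond to one alkyne carbon, and there are two ways to pair them. Here is the first: `[CH:4]#[N+:5][NH-:1].CCOC[C:3]#[CH:6]>>CCOC[c:3]1[cH:4][n:5][nH:1][cH:6]1`. C4-C3 forms and N1-C6 forms. The substituted carbon ends up bonded to the carbon of the dipole, and I call this the substituted carbon at carbon path. Here is the second: `[CH:4]#[N+:5][NH-:1].CCOC[C:3]#[CH:6]>>CCOC[c:3]1[nH:1][n:5][cH:4][cH:6]1`. C4-C6 forms and N1-C3 forms. The substituted carbon ends up bonded to a nitrogen of the dipole, and I call this the substituted carbon at nitrogen path. In both products the ring has five atoms, two of them adjacent nitrogens. In one product C3 has C4 and C6 as ring neighbours. In the other it has N1 and C6.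

What would one expect from these structures alone? The forecaster reasoned that the carbon end of the dipole would be the more strongly bonding end. It thought that the nitrogen end would be the less reactive partner. The forecaster judged that the ethoxymethyl group would be a weak director. It reasoned that the strong carbon-carbon contact would be unfavourable at the substituted C3. The forecaster argued that bare C6 would suit that contact, with the larger lobe of the alkyne's lowest unoccupied orbital. It thought that the longer nitrogen-carbon contact would tolerate the group on C3. The forecaster expected that the substituted carbon at nitrogen path would have the lower barrier.

Unless the sentence names something else, read every energy as electronic energy at ωB97M-V/def2-TZVP on geometries from B3LYP-D3(BJ)/def2-SVP in the gas phase and every barrier as measured from the separated molecules. On the barriers, the blind forecast that the substituted carbon at nitrogen path would have the lower barrier does not hold: the barrier in electronic energy above the separated molecules at ωB97M-V/def2-TZVP//B3LYP-D3(BJ)/def2-SVP in the gas phase on the substituted carbon at nitrogen path, 7.5 kcal/mol, and that on the substituted carbon at carbon path, 8.4 kcal/mol, are about the same.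

Next I look at the geometries. The bond orders are of Wiberg's kind, in the IAO basis, at B3LYP-D3(BJ)/def2-SVP. On both paths the reacting atoms form a ring of five atoms at the transition state. I take the substituted carbon at carbon path. The optimised structure has lengths of 2.34 Å for C4-C3 and 2.39 Å for N1-C6 at the transition state of the substituted carbon at carbon path. How far have the two new bonds come? C4-C3 stands at 17% of its change in bond order, and N1-C6 stands at 16% of its change in bond order. I note the balance between them: at the transition state of the substituted carbon at carbon path, C4-C3 and N1-C6 are about equally far along.

Now the other pairing. The saddle point of the substituted carbon at nitrogen path shows lengths of 2.30 Å for C4-C6 and 2.47 Å for N1-C3 at the transition state of the substituted carbon at nitrogen path. I ask the same question of its two new bonds. C4-C6 stands at 18% of its change in bond order, and N1-C3 stands at 13% of its change in bond order.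

I set the two saddle points side by side. The transition state is early in both paths.

Where does this leave the choice between the two pairings? The substituted carbon at nitrogen path and the substituted carbon at carbon path lie too close to name a winner. I put the gap in plain figures. The barrier in electronic energy above the separated molecules at ωB97M-V/def2-TZVP//B3LYP-D3(BJ)/def2-SVP in the gas phase of the substituted carbon at carbon path and that of the substituted carbon at nitrogen path lie 0.9 kcal/mol apart, which counts as about the same.

Now the products. They differ in where the ring carries the ethoxymethyl group. Between them, the reaction energy in electronic energy between the separate, relaxed molecules of the two sides at ωB97M-V/def2-TZVP//B3LYP-D3(BJ)/def2-SVP in the gas phase on the substituted carbon at carbon path, -111.3 kcal/mol, is higher than that on the substituted carbon at nitrogen path, -113.6 kcal/mol.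

One question remains. What do the two barriers look like on the method that made the geometries? The barrier in electronic energy above the separated molecules at B3LYP-D3(BJ)/def2-SVP in the gas phase on the substituted carbon at nitrogen path, 4.4 kcal/mol, is lower than that on the substituted carbon at carbon path, 5.5 kcal/mol.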